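A: As drawn, the step is `c1c(F)ccc(/[N:9]=[CH:7]\C[C@H]2CC(=O)c3c(S2)c(ccc3O)Cl)c1.[C:11]1(=[CH:10]CCCC1)[N:8]1CCC[C@H]1[C:5](=O)[OH:1]>>[C@H:7]([NH:9]c1ccc(F)cc1)(C[C@@H]1Sc2c(Cl)ccc(c2C(C1)=O)O)[C@H:10]1/[C:11](=[N+:8]2/[C@H]([C:5]([O-:1])=O)CCC2)CCCC1`. In the substrate, C7 is an imine carbon bearing one hydrogen and a methylene group joined to the sulfur ring, and N9 bears a para-fluorophenyl ring. In the cyclohexanone proline enamine, C10 is a ring carbon with one hydrogen, and C11 bears N8. N8 belongs to the proline ring, and the ring carbon next to N8 carries the carboxylic acid, with H1 on O1.

B: Which bonds must change?

A: C7-C10 forms, N9-H1 forms and H1-O1 breaks. C7-N9 and C11-C10 each drop to a single bond, and N8-C11 rises to a double bond. In the product, N8 carries a formal positive charge and O1 a formal negative one. As drawn, the step is an addition of a proline enamine to an imine.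

B: What would one expect from the structures alone?

A: The forecaster reasoned that proton transfer to N9 would neutralise the charge gathering there. It reasoned that attractions between the large partners would offset much of the cost of bond formation and charge separation. The forecaster argued that electronic energy in the gas phase would carry no entropy penalty, so that should spare the barrier.

B: And the energy of the whole step?

A: The forecaster reasoned that a new carbon-carbon sigma bond and N9-H1 would repay the loss of two pi bonds and H1-O1. Charge separation should be costly in the gas phase. The forecaster judged that close attraction between the iminium and carboxylate groups would recover much of that cost. It expected a favourable step on balance.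

B: Then what is the barrier?

A: Counting starts at the isolated molecules, with gas-phase electronic energy, save where noted. A neural network potential named OrbMol v2 provided energies and geometries. The saddle point stands at a 2.5 kcal/mol barrier, in electronic energy, above the separate molecules. The blind forecast of 5.0 kcal/mol for the barrier in electronic energy above the isolated molecules was 2.5 kcal/mol too high. The barrier belongs to a single starting conformer.

B: What about free energy?

A: In the treatment after Grimme, each vibration's entropy lies between that of a harmonic oscillator and that of a free rotor, the softer vibrations closer to the rotor, while zero-point energy and enthalpy stay harmonic. The saddle point then has an 18.6 kcal/mol barrier, in free energy (298 K, 1 atm, Grimme's treatment of low modes), above the separated molecules. Free energy instead of electronic energy raises the barrier from the separate molecules by 16.1 kcal/mol.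

B: Where else can the count begin?

A: With the two partners in contact. The computation shows a 16.5 kcal/mol barrier, in electronic energy, above the complex of both partners. The electronic barrier is 14.0 kcal/mol higher from the complex of the two partners than from the separated molecules. The free-energy counterpart is a 16.9 kcal/mol barrier, in free energy, above the complex of the two partners.

B: And where does the step lead?

A: This step has a reaction energy of -17.1 kcal/mol, in electronic energy, between the separate, relaxed molecules of both sides. It also has a reaction energy of -3.1 kcal/mol, in electronic energy, between the minima at either end (counted from the reactants' complex, not from the separated molecules). The blind guess of -17.0 kcal/mol for the reaction energy in electronic energy between the separate, relaxed molecules of both sides proved 0.1 kcal/mol too high. The potential imitates ωB97M-V/def2-TZVPD. A shift fitted to DFT on like steps lowered the energy of the saddle point by three tenths of a kcal/mol. Electronic energies contain no zero-point energy, while a hydrogen moves in this step.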